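The case under discussion is the step `C/[CH:6]=[CH:8]/[CH:2]=[CH2:4].COC(=O)C[CH:3]=[O:7]>>COC(=O)C[C@H:3]1[CH2:4][CH:2]=[CH:8][C@H:6](C)[O:7]1`. Read from the drawing, C6 carries a methyl group, while C4 at the other end of the four-carbon chain is a terminal methylene. The inner carbons C8 and C2 carry hydrogen alone. On the other partner, C3 is an aldehyde carbon bonded to O7, and a methylene joins C3 to the ester group. The step drawn here, read from left to right, is a hetero-Diels-Alder reaction of a diene with a heterodienophile. Two bonds form, C4-C3 and C6-O7. C4-C2, C8-C6 and C3-O7 each drop to a single bond, while C2-C8 rises to a double bond. C3, C4, C2, C8, C6 and O7 make up the six-membered ring of the product, with the methyl group on C6 and the ester-bearing side chain on C3, the two ring carbons bonded to O7.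

The saddle point of this step is exo, and its reacting atoms form a ring of six atoms. It was optimised at B3LYP-D3(BJ)/def2-SVP, as were the minima on both sides. How high is the barrier on that level, and how large is the reaction energy? What becomes of each number when those structures are passed unchanged to other levels? Unless the sentence names something else, read every energy as electronic energy at B3LYP-D3(BJ)/def2-SVP in the gas phase and every barrier as measured from the separated molecules.

The calculation gives a 14.2 kcal/mol barrier in electronic energy above the separated molecules at B3LYP-D3(BJ)/def2-SVP in the gas phase. For the complete step, it finds a reaction energy of -28.9 kcal/mol in electronic energy between the separate, relaxed molecules of the two sides at B3LYP-D3(BJ)/def2-SVP in the gas phase.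

Single points on the same structures come next. The first keeps the basis set and leaves out the dispersion term. Here the step has a 23.0 kcal/mol barrier in electronic energy above the separated molecules at B3LYP/def2-SVP//B3LYP-D3(BJ)/def2-SVP in the gas phase. At B3LYP-D3(BJ)/def2-SVP, in electronic energy, the D3(BJ) dispersion term lowers the barrier, counted from the separated molecules, by 8.8 kcal/mol. The complete step comes to a reaction energy of -20.6 kcal/mol in electronic energy between the separate, relaxed molecules of the two sides at B3LYP/def2-SVP//B3LYP-D3(BJ)/def2-SVP in the gas phase.

The remaining single point differs in both functional and basis set. On those structures the step has a 19.7 kcal/mol barrier in electronic energy above the separated molecules at M06-2X/6-311+G(d,p)//B3LYP-D3(BJ)/def2-SVP in the gas phase. The complete step now stands at a reaction energy of -30.8 kcal/mol in electronic energy between the separate, relaxed molecules of the two sides at M06-2X/6-311+G(d,p)//B3LYP-D3(BJ)/def2-SVP in the gas phase. Set against the level of the geometry, in electronic energy in the gas phase, the change from B3LYP-D3(BJ)/def2-SVP to M06-2X/6-311+G(d,p)//B3LYP-D3(BJ)/def2-SVP raises the barrier, counted from the separated molecules, by 5.5 kcal/mol.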